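Which bonds change in the step `C[CH2:3][NH:5][CH:2](O)[CH2:7]O>>C/[CH:3]=[NH+:5]/[CH-:2]O.O[CH3:7]`, what sits at its reacting atoms, and what barrier does the calculation give for it? The bonds to be made and broken are these: C7-H3 forms, while C2-C7 and C3-H3 break, so one bond forms and two break. A class means here the same pattern of bonds that form, break or change their order, between the same elements; its members are steps of two public data sets, computed anew. The reactant `C[CH2:3][NH:5][CH:2](O)[CH2:7]O` is one neutral open-chain molecule, a secondary amine with no ring in it. Its nitrogen N5 carries one hydrogen and joins two carbons, C3 and C2. C3 is the methylene carbon of an ethyl group: besides N5 it bears a methyl group, the hydrogen H3 and one further hydrogen. C2 bears N5, a hydroxyl group, one hydrogen and C7. C7 is the carbon of a hydroxymethyl group: it bears a hydroxyl group and two hydrogens, and C2 is its one link to the rest of the chain. C3 and C7 are not bonded to each other in the reactant; the chain between them runs through N5 and C2. H3 is the atom shared by C3-H3 and C7-H3, and C7 is the atom shared by C2-C7 and C7-H3. The step splits the one molecule into two, `C/[CH:3]=[NH+:5]/[CH-:2]O` and `[CH3:7]O`. The former H3 stands on C7 in the methanol that leaves, where C7 bears three hydrogens and its hydroxyl group. In the other product, the bond between C3 and N5 is drawn double, N5 bears a formal positive charge and C2 a formal negative charge, and C2 keeps its hydroxyl group and its hydrogen. C2-N5 is drawn single on both sides of the arrow. The geometries come from B3LYP-D3(BJ)/def2-SVP; the barriers, electronic energies in the gas phase, count from the minimum at the reactant end of the path. -0.9 kcal/mol: by so much this step's barrier moves from B3LYP/def2-SVP, 73.4 kcal/mol, to B3LYP-D3(BJ)/def2-SVP, 72.5 kcal/mol. Over 79 steps of the class, computed alike, that change has a median of -0.2 kcal/mol; its middle eight tenths run from -0.6 kcal/mol to +0.7 kcal/mol: this step lies under the lower end of that span. A small median move, -0.2 kcal/mol: what counts on a next step of this class computed alike is the allowance, 0.9 kcal/mol around the barrier at B3LYP/def2-SVP with the median added: it held in eight of ten or more of these steps. This step's own sum, 73.2 kcal/mol, misses its barrier at B3LYP-D3(BJ)/def2-SVP by 0.7 kcal/mol: within the allowance; that allowance is the span's longer side: a step can lie beyond the nearer end of the span and within the allowance; taken as it is, the barrier at B3LYP/def2-SVP misses that at B3LYP-D3(BJ)/def2-SVP by 0.9 kcal/mol; this step is one of the 79 steps counted. On the same geometries the more reliable ωB97M-V/def2-TZVP gives this step a barrier of 83.2 kcal/mol.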